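The methyl member: `C/[N+:2]([CH2-:7])=[CH:6]/C.CCO[C:5]#[CH:8]>>CCO[C:5]1=[CH:8][C@@H:6](C)[N:2](C)[CH2:7]1`. The vinyl member: `C=C/[CH:6]=[N+:2](/C)[CH2-:7].CCO[C:5]#[CH:8]>>C=C[C@H:6]1[N:2](C)[CH2:7][C:5](OCC)=[CH:8]1`. The two reactions shown share their class: either one, taken from left to right as drawn, is a 1,3-dipolar cycloaddition of an azomethine ylide to an alkyne.

Both members start from the same alkyne, with an ethoxy group on C5 and a hydrogen on the end carbon C8. Both azomethine ylides also share one core: N2 carries a methyl group and the positive charge, is double-bonded to C6 and singly bonded to C7, a methylene end with the negative charge. The right-hand side of each reaction is one neutral molecule, built on a five-membered ring of N2, C6, C8, C5 and C7. That ring has two bonds that the left-hand side lacks: C6-C8 and C7-C5. No bond between labelled atoms is gone outright; C6-N2 drops to a single bond, and C8-C5, a triple bond on the left, drops to a double bond. The formal charges on N2 and C7 are gone. The one group that changes is the group on C6: a methyl group in the methyl member, a vinyl group in the vinyl member. On the left-hand side it stands directly on C6, a carbon of the carbon-nitrogen double bond. On the right-hand side it stands directly on C6 again, now the ring carbon bonded to N2 and C8.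

The reaction energies compared are electronic ones, from the single level B3LYP-D3(BJ)/def2-SVP; in the solvent model no structure is relaxed again: reactants and products stand as optimised in the gas phase; a difference of 1.0 kcal/mol or less is too close to call; above that, the lower reaction energy is the more negative or less positive one; either member's reaction energy is a difference between the separate, relaxed molecules of the two sides: right-hand side less left-hand side. The methyl member has a reaction energy of -93.4 kcal/mol in the gas phase, the vinyl member one of -87.0 kcal/mol; the two differ by 6.4 kcal/mol, with the methyl member the lower. Taken in a conductor-like polarizable continuum model of acetonitrile, the reaction energy is -89.8 kcal/mol in the methyl member's case and -82.2 kcal/mol in the vinyl member's: a difference of 7.6 kcal/mol, and the methyl member lies lower. Subtracting the methyl member's reaction energy from the vinyl member's gives the energy of a formal exchange: the vinyl member's reaction forwards, the methyl member's backwards. From the gas phase to the conductor-like model of acetonitrile, +3.6 kcal/mol is the shift of the methyl member's reaction energy and +4.8 kcal/mol that of the vinyl member's; the difference was +6.4 kcal/mol and becomes +7.6 kcal/mol: a change of 1.2 kcal/mol. For 545 pairs from 374 reactions of the class, signs aside, the median is 4.2 kcal/mol for a reaction energy's shift and 0.8 kcal/mol for a difference's change, and 1.5 kcal/mol bounds the change in eight pairs out of ten; a lower member is named in the gas phase in 468 pairs; in the conductor-like model of acetonitrile that member stays lower in 444, gives way in none, and the call is too close in 24; this pair was itself counted. For a pair of the class that was not counted, estimate the difference in the conductor-like model of acetonitrile by the one in the gas phase; eight times out of ten the two lie within 1.5 kcal/mol; of the 468 ranked pairs the ranking survives in 444; the 0.8 kcal/mol of a difference compares with 4.2 kcal/mol for a reaction energy on its own: at least double; what is measured is the change of medium, not the error of the continuum model. The rule, applied to this pair, misses by 1.2 kcal/mol, within the 1.5 kcal/mol allowed; and the methyl member keeps the lower reaction energy from the gas phase to the conductor-like model of acetonitrile.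

How often such an estimate holds was counted on some computed cases of the class; for further cases it may hold less often.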